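The bonds to be made and broken are named by the atom labels of `O=[C:8]=[CH2:7].C[C:9](F)=[C:2]=O>>C[C@@:9]1(F)[C:8](=O)[CH2:7][C:2]1=O`. The step drawn here, read from left to right, is a [2+2] cycloaddition of two ketenes to a cyclobutane-1,3-dione. On the left stand two separate molecules. In `O=[C:8]=[CH2:7]`, the unsubstituted ketene, C7 is a methylene end, double-bonded to C8, and C8 carries a carbonyl oxygen. In `C[C:9](F)=[C:2]=O`, a disubstituted ketene, C9 bears a methyl group and a fluorine atom and is double-bonded to C2, which carries the second carbonyl oxygen. On the right stands one molecule, `C[C:9]1(F)[C:8](=O)[CH2:7][C:2]1=O`, a four-membered carbon ring with two ketone groups. On the product side, C7-C2 forms, joining the methylene end of one ketene to the carbonyl carbon of the other. C8-C9 forms as well, joining the remaining carbonyl carbon to the carbon that bears the methyl group and the fluorine atom. C7-C8 drops to a single bond, and C9-C2 drops to a single bond. The geometries come from B3LYP-D3(BJ)/def2-SVP and stay the same at both levels; by reaction energy is meant the difference between the separate, relaxed molecules of the two sides; electronic energies in the gas phase are used throughout. At B3LYP-D3(BJ)/def2-SVP this step's reaction energy is -34.6 kcal/mol; at B3LYP-D3(BJ)/def2-TZVP it is -28.8 kcal/mol: a shift of +5.8 kcal/mol. Over 52 counted steps of this class, the same change of level shifts the reaction energy by +6.9 kcal/mol in the median, by +6.0 kcal/mol to +8.0 kcal/mol in eight of ten; among those counted, this step lies under that span. With a further step of this class in hand, add 6.9 kcal/mol to its reaction energy at B3LYP-D3(BJ)/def2-SVP to estimate the one at B3LYP-D3(BJ)/def2-TZVP; 1.1 kcal/mol is the margin (how far that span reaches from its median); it is the shift's spread that the margin measures: how near either level comes to the true value is another matter. On this step: -34.6 kcal/mol plus 6.9 kcal/mol gives -27.7 kcal/mol; the value computed at B3LYP-D3(BJ)/def2-TZVP is -28.8 kcal/mol, a gap of 1.1 kcal/mol, inside the margin; since the margin is the span's longer side, a step beyond the end nearer the median can still lie inside it. For steps of this kind the more reliable ωB97M-V/def2-TZVP puts the reaction energy about 6 kcal/mol lower than B3LYP-D3(BJ)/def2-TZVP does, which would make it about -35 kcal/mol for this step.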